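Student: When somebody quotes the barrier of this rearrangement, which number do they mean?

Tutor: Let us begin with the drawn structures. In `CCC/[CH:3]=[CH:4]\[O:5][CH2:8][CH:2]=[CH2:7]` the oxygen O5 joins two pieces: a vinyl part, C4 and C3, and an allyl part, C8, C2 and C7. C3 carries a propyl chain, and the allyl part carries only hydrogens. In `CCC[C@H:3]([CH2:7][CH:2]=[CH2:8])[CH:4]=[O:5]` the chain is still on C3, C4 belongs to an aldehyde group, and the allyl part now hangs on C3 through C7. To get there, C3-C7 forms and O5-C8 breaks. C4-O5 rises to a double bond, and C3-C4 drops to a single bond. On the allyl side, C8-C2 rises to a double bond, and C2-C7 drops to a single bond. At the transition state the reacting atoms form a ring of six atoms, shaped as a chair.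

What would one say with the structures alone? The forecaster reasoned that the chair is a comfortable arrangement for this shift. It thought that the propyl chain would cost the barrier only a touch, and that no group on the skeleton would help electronically. The forecaster argued that trading the vinyl ether double bond for a stronger carbonyl group should release energy, and it expected the new carbon-carbon single bond to be stronger than the lost carbon-oxygen one.

Now a convention is needed: energies are given in electronic energy at ωB97M-V/def2-TZVP//B3LYP-D3(BJ)/def2-SVP in the gas phase, unless something else is named, and a barrier is counted from the reactant at its lowest located minimum. For the height of the saddle point the calculation gives a barrier in electronic energy above the reactant at its lowest located minimum at ωB97M-V/def2-TZVP//B3LYP-D3(BJ)/def2-SVP in the gas phase that comes to 31.2 kcal/mol. The blind forecast of 28.0 kcal/mol for the barrier in electronic energy above the reactant at its lowest located minimum at ωB97M-V/def2-TZVP//B3LYP-D3(BJ)/def2-SVP in the gas phase lies 3.2 kcal/mol under the calculated value. Across the step as a whole, the blind forecast of -19.0 kcal/mol for the reaction energy in electronic energy between the separate, relaxed molecules of the two sides at ωB97M-V/def2-TZVP//B3LYP-D3(BJ)/def2-SVP in the gas phase lies 1.1 kcal/mol under the calculated value and counts as a hit.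

The starting point of the count can be moved. Counting along the path itself yields a barrier in electronic energy above the minimum at the reactant end of the path at ωB97M-V/def2-TZVP//B3LYP-D3(BJ)/def2-SVP in the gas phase that comes to 31.0 kcal/mol.

Next, keep the geometries and change the level: the barrier in electronic energy above the reactant at its lowest located minimum in the gas phase, always with the saddle point and the minima on both sides as optimised at B3LYP-D3(BJ)/def2-SVP, comes to 26.3 kcal/mol at B3LYP-D3(BJ)/def2-SVP, 31.1 kcal/mol at M06-2X/6-31G(d), 31.9 kcal/mol at M06-2X/def2-TZVP, 29.1 kcal/mol at PBE0-D3(BJ)/def2-SVP and 31.2 kcal/mol at ωB97M-V/def2-TZVP. Against the level of the geometry itself, going from B3LYP-D3(BJ)/def2-SVP to PBE0-D3(BJ)/def2-SVP//B3LYP-D3(BJ)/def2-SVP, in electronic energy in the gas phase, raises the barrier, counted from the reactant at its lowest located minimum, by 2.8 kcal/mol. Likewise, going from B3LYP-D3(BJ)/def2-SVP to M06-2X/6-31G(d)//B3LYP-D3(BJ)/def2-SVP, in electronic energy in the gas phase, raises the barrier, counted from the reactant at its lowest located minimum, by 4.7 kcal/mol. With the other basis set, going from B3LYP-D3(BJ)/def2-SVP to M06-2X/def2-TZVP//B3LYP-D3(BJ)/def2-SVP, in electronic energy in the gas phase, raises the barrier, counted from the reactant at its lowest located minimum, by 5.6 kcal/mol.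

Last come the media. For acetonitrile, going from the gas phase to the SMD (solvation model based on density) continuum model of acetonitrile at B3LYP-D3(BJ)/def2-SVP, in electronic energy, moves the barrier, counted from the reactant at its lowest located minimum, by 0.6 kcal/mol, which counts as about the same. For toluene, going from the gas phase to the SMD (solvation model based on density) continuum model of toluene at B3LYP-D3(BJ)/def2-SVP, in electronic energy, moves the barrier, counted from the reactant at its lowest located minimum, by 0.5 kcal/mol, which counts as about the same.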